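I start with what is drawn. The reactant is `COC(=O)CC(O)C#N`, with labels `CO[C:5](C[CH:6]([C:4]#N)[OH:2])=[O:7]`. C6 carries a hydroxyl group, made of O2 and H2, and a cyano group attached through C4. One methylene carbon separates C6 from C5. C5 is the carbon of a methyl ester, and O7 is its carbonyl oxygen. The product is `CO[C:5]([OH:7])([C:4]#N)C[CH:6]=[O:2]`. There the cyano group stands on C5, O7 carries the former H2, and C6 is an aldehyde carbon.

I list the changes. C6-C4 breaks. C5-C4 forms. O2-H2 breaks. O7-H2 forms. C6-O2 rises to a double bond. C5-O7 drops to a single bond. The cyano group moves over one carbon, and the proton crosses from one oxygen to the other. The reacting atoms form a ring of six atoms at the transition state.

What would one say from the structures alone? The forecaster reasoned that the cyano shift is geometrically tight and that the proton transfer is cheap. It therefore expected two stages through a single transition state, with the carbon migration expected to build up and the proton expected to move only afterward. Within the proton event, the forecaster thought the O7-H2 distance would shorten from the outset, while O2-H2 was expected to stay intact until an abrupt release. The forecaster argued that the ester carbon should accept the cyanide carbon poorly, so that the product should lie above the reactant and the transition state should be late. With no solvent to help the ionic character, the forecaster expected a high barrier.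

Now I walk the path. I fix the conventions once: the level is B3LYP-D3(BJ)/def2-SVP in the gas phase and the energies are given in electronic energy, unless something else is named; a barrier is counted from the minimum at the reactant end of the path. Also, bond orders are Wiberg bond orders in the IAO basis.

I look at a point on the way up and check all four bonds there. In the calculation, 25% into the stretch of the path in which the bonds change, the electronic energy at B3LYP-D3(BJ)/def2-SVP in the gas phase stands at 36.6 kcal/mol above the minimum at the reactant end of the path; C5-C4 is 2.58 Å long (bond order 0.03), O7-H2 is 1.59 Å long (0.15), C6-C4 is 2.05 Å long (0.64), O2-H2 is 1.00 Å long (0.70).

Which of the carbon bonds moves when? On the two bonds of C4, along the path C6-C4 changes before C5-C4. For the proton against the new carbon bond, along the path O7-H2 changes before C5-C4. So the forecast that the proton would move only after the carbon migration does not hold.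

Next the two bonds of H2. On their sequence: the blind forecast that O7-H2 would change before O2-H2 along the path does not hold: along the path O2-H2 and O7-H2 change together.

Does the path split into parts? On its shape: the forecast that the path would run in two stages does not hold: the path runs in one stage.

Where is the top? The calculation says that the transition state comes at 59% of the stretch of the path in which the bonds change. On its position: the blind forecast that the transition state would be late holds: judged by how far the bond changes have come, the transition state is late.

How high is it? The calculation gives a barrier in electronic energy above the minimum at the reactant end of the path at B3LYP-D3(BJ)/def2-SVP in the gas phase that comes to 55.1 kcal/mol. Beside it stands a barrier in electronic energy above the minimum at the reactant end of the path at ωB97M-V/def2-TZVP//B3LYP-D3(BJ)/def2-SVP in the gas phase that comes to 56.3 kcal/mol. On the height: the blind forecast of 48.0 kcal/mol for the barrier in electronic energy above the minimum at the reactant end of the path at B3LYP-D3(BJ)/def2-SVP in the gas phase lies 7.1 kcal/mol under the calculated value.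

I finish at the product end and look once again at the same four bonds. In the calculation, 98% into the stretch of the path in which the bonds change, the electronic energy at B3LYP-D3(BJ)/def2-SVP in the gas phase stands at 35.5 kcal/mol above the minimum at the reactant end of the path; C5-C4 is 1.71 Å long (bond order 0.80), O7-H2 is 0.98 Å long (0.76), C6-C4 is 2.69 Å long (0.01), O2-H2 is 1.77 Å long (0.09).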